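`C1CC[C:9](=[CH2:3])[C:5](=[CH2:2])C1.N#C[C:6]#[C:4]C#N`

Six atoms make up the ring in which the bonds change: C2, C5, C9, C3, C4 and C6, in `C1CC[C:9](=[CH2:3])[C:5](=[CH2:2])C1.N#C[C:6]#[C:4]C#N>>N#C[C:6]1=[C:4](C#N)[CH2:3][C:9]2=[C:5](CCCC2)[CH2:2]1`. As drawn, from left to right, this step is a Diels-Alder reaction with an alkyne as the dienophile. C2 and C3 are the methylene ends of the diene `[CH2:2]=[C:5]1CCCC[C:9]1=[CH2:3]`, C5 and C9 are its inner carbons, and C4 and C6 are the alkyne carbons of `N#C[C:6]#[C:4]C#N`, each bearing a cyano group. Two bonds form, C2-C6 and C3-C4. C5-C9 rises to a double bond, C2-C5 and C9-C3 each drop to a single bond, and C6-C4 drops to a double bond.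

How high is the barrier of this step, and does one saddle point carry one number or several? The setting, unless another is named: electronic energy, ωB97M-V/def2-TZVP//B3LYP-D3(BJ)/def2-SVP, the gas phase, with a barrier measured from the separated molecules. The calculation assigns the step a 13.4 kcal/mol barrier at ωB97M-V/def2-TZVP//B3LYP-D3(BJ)/def2-SVP in the gas phase, in electronic energy, above the separated molecules.

What happens to that number when the kind of energy changes? With zero-point energy included, the step has a 14.1 kcal/mol barrier at ωB97M-V/def2-TZVP//B3LYP-D3(BJ)/def2-SVP in the gas phase, in electronic energy with zero-point energy, above the separated molecules. At the level of the geometries, at B3LYP-D3(BJ)/def2-SVP in the gas phase, electronic energy with zero-point energy in place of electronic energy moves the barrier, counted from the separated molecules, by 0.7 kcal/mol: the two values count as about the same. The enthalpy of activation is the difference in enthalpy between the saddle point and the separated molecules. In enthalpy, the step has a 13.7 kcal/mol barrier at ωB97M-V/def2-TZVP//B3LYP-D3(BJ)/def2-SVP in the gas phase, in enthalpy, above the separated molecules. At B3LYP-D3(BJ)/def2-SVP in the gas phase, enthalpy in place of electronic energy moves the barrier, counted from the separated molecules, by 0.3 kcal/mol: the two values count as about the same.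

And in free energy, where the treatment of low modes and the standard state both enter? The harmonic treatment gives a 24.3 kcal/mol barrier at ωB97M-V/def2-TZVP//B3LYP-D3(BJ)/def2-SVP in the gas phase, in free energy (harmonic, 1 atm), above the separated molecules. At B3LYP-D3(BJ)/def2-SVP in the gas phase, free energy (harmonic, 1 atm) in place of electronic energy raises the barrier, counted from the separated molecules, by 10.9 kcal/mol. With the other standard state, the harmonic treatment gives a 22.4 kcal/mol barrier at ωB97M-V/def2-TZVP//B3LYP-D3(BJ)/def2-SVP in the gas phase, in free energy (harmonic, 1 M), above the separated molecules. The low modes after Grimme give a 25.2 kcal/mol barrier at ωB97M-V/def2-TZVP//B3LYP-D3(BJ)/def2-SVP in the gas phase, in free energy (low modes after Grimme, 1 atm), above the separated molecules. At B3LYP-D3(BJ)/def2-SVP in the gas phase, free energy (low modes after Grimme, 1 atm) in place of electronic energy raises the barrier, counted from the separated molecules, by 11.8 kcal/mol. Their value at the other standard state is a 23.3 kcal/mol barrier at ωB97M-V/def2-TZVP//B3LYP-D3(BJ)/def2-SVP in the gas phase, in free energy (low modes after Grimme, 1 M), above the separated molecules.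

What do other methods make of the same structures? Across the levels on hand, the barrier in electronic energy above the separated molecules in the gas phase, always with the saddle point and the minima on both sides as optimised at B3LYP-D3(BJ)/def2-SVP, comes to 8.0 kcal/mol at B3LYP-D3(BJ)/def2-SVP, 15.5 kcal/mol at B3LYP/6-31G(d), 9.6 kcal/mol at B3LYP-D3(BJ)/def2-TZVP, 12.3 kcal/mol at M06-2X/6-311+G(d,p) and 13.4 kcal/mol at ωB97M-V/def2-TZVP. Each of the single-point levels can be set against the level of the geometries. For the first of them, going from B3LYP-D3(BJ)/def2-SVP to B3LYP/6-31G(d)//B3LYP-D3(BJ)/def2-SVP, in electronic energy in the gas phase, raises the barrier, counted from the separated molecules, by 7.5 kcal/mol. For the triple-zeta basis, going from B3LYP-D3(BJ)/def2-SVP to B3LYP-D3(BJ)/def2-TZVP//B3LYP-D3(BJ)/def2-SVP, in electronic energy in the gas phase, raises the barrier, counted from the separated molecules, by 1.6 kcal/mol. For the Minnesota functional, going from B3LYP-D3(BJ)/def2-SVP to M06-2X/6-311+G(d,p)//B3LYP-D3(BJ)/def2-SVP, in electronic energy in the gas phase, raises the barrier, counted from the separated molecules, by 4.3 kcal/mol.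

What does a continuum around the molecules do to the barrier? Two models of one solvent stand side by side here. In the first, the barrier, counted from the separated molecules, falls by 2.8 kcal/mol on the way from the gas phase into a conductor-like polarizable continuum model of acetonitrile, at B3LYP-D3(BJ)/def2-SVP, in electronic energy. In the second, the barrier, counted from the separated molecules, falls by 2.9 kcal/mol on the way from the gas phase into the SMD (solvation model based on density) continuum model of acetonitrile, at B3LYP-D3(BJ)/def2-SVP, in electronic energy. A second solvent gives one further figure: the barrier, counted from the separated molecules, falls by 1.5 kcal/mol on the way from the gas phase into a conductor-like polarizable continuum model of toluene, at B3LYP-D3(BJ)/def2-SVP, in electronic energy.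

Where does the step lead?

The step shows a reaction energy of -65.8 kcal/mol at B3LYP-D3(BJ)/def2-SVP in the gas phase, in electronic energy, between the minima at the two ends of the path.

The step has a reaction energy of -70.5 kcal/mol at ωB97M-V/def2-TZVP//B3LYP-D3(BJ)/def2-SVP in the gas phase, in electronic energy, between the minima at the two ends of the path.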